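Two new bonds have to be made in `O=C1CC[N+:7](=[CH2:2])[N-:4]1.C[C:3]#[C:1]C1OCCO1>>C[C:3]1=[C:1](C2OCCO2)[N:4]2C(=O)CC[N:7]2[CH2:2]1`: C2-C3 and N4-C1. No bond is drawn as broken. C2-N7 drops to a single bond. C3-C1 is a triple bond on the left of the arrow and a double bond on the right.

As drawn, from left to right, this step is a 1,3-dipolar cycloaddition of an azomethine imine to an alkyne.

One partner holds a five-membered ring of two nitrogens, a carbonyl carbon and two methylene carbons. Outside that ring stands the methylene carbon C2, double-bonded to N7, and N7 bears the formal positive charge. N4, the ring nitrogen bound to the carbonyl carbon, bears the formal negative charge. C2, N7 and N4 thus make a chain of three atoms, and the two atoms at its ends are those that take up new bonds. The other partner has a methyl group on C3 and a cyclic acetal on C1, joined through the carbon that lies between the two acetal oxygens. As drawn, C2 joins the methyl-bearing carbon C3, and N4 joins the acetal-bearing carbon C1. In the product, C2 is a methylene carbon bound to N7 and C3, and C1 is bound to N4, C3 and the acetal carbon. The drawn product carries no formal charge. Its bicyclic core is two five-membered rings that share the nitrogen-nitrogen bond.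

The path runs in one stage. For the energies along it, unless something else is named, barriers are counted from the complex of the two partners and given in electronic energy, in the gas phase, at B3LYP-D3(BJ)/def2-SVP. For the bonds, bond orders are Wiberg bond orders in the IAO basis. The atoms to look at are C2 with C3, and N4 with C1. For these two pairs, the point at 1% of the stretch of the path in which the bonds change has an electronic energy at B3LYP-D3(BJ)/def2-SVP in the gas phase of 8.7 kcal/mol above the complex of the two partners, with 2.69 Å for C2-C3 (bond order 0.06), 2.61 Å for N4-C1 (0.06).

How high is the barrier on this path? The calculation finds a barrier of 15.8 kcal/mol above the complex of the two partners, in electronic energy at B3LYP-D3(BJ)/def2-SVP in the gas phase. Beside it stands a barrier of 18.2 kcal/mol above the complex of the two partners, in electronic energy at ωB97M-V/def2-TZVP//B3LYP-D3(BJ)/def2-SVP in the gas phase.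

Where does the transition state lie? 35% of the stretch of the path in which the bonds change lies before the transition state. The two forming bonds have made 28% of their change in bond order at the transition state, on average: by that measure (under 40% early, over 60% late) it is early; where it lies on the way, in per cent of the stretch, is another measure.

C2-C3 and N4-C1 are again the bonds to look at: the point at 99% of the stretch of the path in which the bonds change has an electronic energy at B3LYP-D3(BJ)/def2-SVP in the gas phase of 29.9 kcal/mol below the complex of the two partners, with 1.53 Å for C2-C3 (bond order 0.98), 1.51 Å for N4-C1 (0.98). The path goes on beyond the point at 99% of that stretch: the energy there is still 19.6 kcal/mol above the minimum at the product end of the path. The calculation gives a -49.5 kcal/mol reaction energy between the minima at the two ends of the path, in electronic energy at B3LYP-D3(BJ)/def2-SVP in the gas phase.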